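Look at the ring as drawn, `O=C(C(F)(F)F)[C@H:7]1[CH:4]=[CH:9][CH2:3][C:5](=O)[O:2]1`. It is a six-membered lactone. C7 carries the trifluoroacetyl group and is bonded to the ring oxygen O2. C3 is a methylene carbon sitting between the alkene carbon C9 and the lactone carbonyl carbon C5. What has to happen? C3-C5 breaks and C7-O2 breaks. The double bond C9-C4 drops to a single bond, while C3-C9 rises to a double bond, C4-C7 rises to a double bond and C5-O2 rises to a double bond. Out come carbon dioxide, `O=C=O`, and the dienone `C=C/C=C\C(=O)C(F)(F)F`. In the transition state, the trifluoroacetyl carbonyl group is s-cis to the forming C4-C7 double bond.

How high would you put the climb from the structures alone? A forecaster reasoned that two ring bonds would have to give way before the stability of carbon dioxide could pay anything back. It reasoned that the trifluoroacetyl group should take up negative charge gathering on C7 as the bond to oxygen stretches, so the barrier should sit under the usual range for such expulsions; that premise is probably mistaken, since stretching such a bond normally puts the negative charge on the oxygen. For the reaction energy, the forecaster argued that the strong bonds of carbon dioxide and a conjugated dienone should leave the products below the lactone. It thought the gain would be limited, since the diene was pictured in its s-cis form.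

Now you need a convention: energies are given in electronic energy at ωB97M-V/def2-TZVP//B3LYP-D3(BJ)/def2-SVP in the gas phase, unless something else is named, and a barrier is counted from the reactant at its lowest located minimum. With that settled, the saddle point stands at a barrier of 50.6 kcal/mol in electronic energy above the reactant at its lowest located minimum at ωB97M-V/def2-TZVP//B3LYP-D3(BJ)/def2-SVP in the gas phase. On the height of the climb, the blind forecast of 35.0 kcal/mol for the barrier in electronic energy above the reactant at its lowest located minimum at ωB97M-V/def2-TZVP//B3LYP-D3(BJ)/def2-SVP in the gas phase came out 15.6 kcal/mol too low. The two sides are separated by a -2.9 kcal/mol reaction energy in electronic energy between the separate, relaxed molecules of the two sides at ωB97M-V/def2-TZVP//B3LYP-D3(BJ)/def2-SVP in the gas phase. The blind forecast of -8.0 kcal/mol for the reaction energy in electronic energy between the separate, relaxed molecules of the two sides at ωB97M-V/def2-TZVP//B3LYP-D3(BJ)/def2-SVP in the gas phase came out 5.1 kcal/mol too low.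

Which other numbers may carry the name barrier for this same saddle point? Start with the kind of energy. Zero-point energy is the vibrational energy that a molecule keeps even in its lowest vibrational state. Including it, going from electronic energy to electronic energy with zero-point energy at B3LYP-D3(BJ)/def2-SVP in the gas phase lowers the barrier, counted from the reactant at its lowest located minimum, by 2.4 kcal/mol. Now the enthalpy: going from electronic energy to enthalpy at B3LYP-D3(BJ)/def2-SVP in the gas phase lowers the barrier, counted from the reactant at its lowest located minimum, by 2.2 kcal/mol. With the harmonic free energy you arrive at a barrier of 48.6 kcal/mol in free energy (harmonic, 1 atm) above the reactant at its lowest located minimum at ωB97M-V/def2-TZVP//B3LYP-D3(BJ)/def2-SVP in the gas phase. Treat the low modes differently and you read a barrier of 48.3 kcal/mol in free energy (low modes after Grimme, 1 atm) above the reactant at its lowest located minimum at ωB97M-V/def2-TZVP//B3LYP-D3(BJ)/def2-SVP in the gas phase. And the standard state? Changing it leaves you with a barrier of 48.6 kcal/mol in free energy (harmonic, 1 M) above the reactant at its lowest located minimum at ωB97M-V/def2-TZVP//B3LYP-D3(BJ)/def2-SVP in the gas phase.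

Next keep the geometries and change the level: the barrier in electronic energy above the reactant at its lowest located minimum in the gas phase, always with the saddle point and the minima on both sides as optimised at B3LYP-D3(BJ)/def2-SVP, comes to 42.5 kcal/mol at B3LYP-D3(BJ)/def2-SVP, 42.1 kcal/mol at B3LYP/6-31G(d), 46.6 kcal/mol at PBE0-D3(BJ)/def2-TZVP, 51.1 kcal/mol at ωB97X-D/def2-SVP and 50.6 kcal/mol at ωB97M-V/def2-TZVP. Set against the geometry's own level, in electronic energy in the gas phase, the change from B3LYP-D3(BJ)/def2-SVP to B3LYP/6-31G(d)//B3LYP-D3(BJ)/def2-SVP moves the barrier, counted from the reactant at its lowest located minimum, by 0.4 kcal/mol, which counts as about the same. For the next functional, in electronic energy in the gas phase, the change from B3LYP-D3(BJ)/def2-SVP to PBE0-D3(BJ)/def2-TZVP//B3LYP-D3(BJ)/def2-SVP raises the barrier, counted from the reactant at its lowest located minimum, by 4.1 kcal/mol. Finally, in electronic energy in the gas phase, the change from B3LYP-D3(BJ)/def2-SVP to ωB97X-D/def2-SVP//B3LYP-D3(BJ)/def2-SVP raises the barrier, counted from the reactant at its lowest located minimum, by 8.6 kcal/mol.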